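`C=CC[N+:3](=[CH2:2])[O-:9].Br[C:8]#[CH:6]`

Two bonds have to be made here, C2-C8 and O9-C6, and none has to be broken; you can read that off the drawing: `C=CC[N+:3](=[CH2:2])[O-:9].Br[C:8]#[CH:6]>>C=CC[N:3]1[CH2:2][C:8](Br)=[CH:6][O:9]1`. As drawn, from left to right, this step is a 1,3-dipolar cycloaddition of a nitrone to an alkyne. What do you see on the nitrone? N3 carries a positive formal charge and an allyl group, O9 carries a negative formal charge, and C2 is a methylene end double-bonded to N3. And the alkyne? It has bromine on C8 and hydrogen on C6. Which end bonds to which? C8, with its bromine, bonds to the methylene C2, and C6, with its hydrogen, bonds to O9. C2-N3 drops to a single bond, and C8-C6, triple in the alkyne, is double in the product. That product is a neutral five-membered ring. A barrier is counted from the separated molecules; the level is B3LYP-D3(BJ)/def2-SVP throughout, and the kind of energy is electronic; no structure was relaxed in a solvent model: each such model acts on the gas-phase geometries as they are. For this step a barrier of 7.2 kcal/mol in the gas phase stands beside one of 8.6 kcal/mol in a conductor-like polarizable continuum model of toluene, and the shift is +1.4 kcal/mol. Among the steps counted for the class, 474 in all, the shifts centre on a median of +2.1 kcal/mol, with eight of ten inside +1.3 kcal/mol to +2.7 kcal/mol; this step belongs to those counted and lies within that span. Where a further step of this class comes in, its barrier in the gas phase plus 2.1 kcal/mol stands for the one in the conductor-like model of toluene, plus or minus 0.8 kcal/mol, the span's greatest distance from the median; that margin is on the change of medium alone. This step's barrier by the rule is 7.2 kcal/mol plus 2.1 kcal/mol, which is 9.3 kcal/mol; computed in the conductor-like model of toluene, the barrier is 8.6 kcal/mol; the gap, 0.7 kcal/mol, lies inside the margin; the barrier in the gas phase, left as it is, lies 1.4 kcal/mol from the value computed in the conductor-like model of toluene.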